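`CC[C:10](=[CH:1]/[CH:7]=[CH2:2])/[CH:3]=[CH:5]\[CH3:8]`

A: Take the ethyl member, `C=C/C=C(\C=C/C)CC`, and the 4-cyanophenyl member, `C=C/C=C(\C=C/C)c1ccc(C#N)cc1`. Both have a methyl end, C8, which holds H8, and a methylene end, C2. The chain between them runs C8, C5, C3, C10, C1, C7, C2, and the group that varies stands on C10.

B: Does either end carry that group?

A: Neither does. C8 and C2 hold hydrogens alone, and so do C5, C3, C1 and C7. C10 stands three bonds from each end of the chain.

B: Which bonds change?

A: H8-C8 breaks and H8-C2 forms. C3-C10 rises to a double bond and C10-C1 drops to a single bond, and both of these touch the carbon with the group. Further out, C8-C5 and C1-C7 rise to double bonds, while C5-C3 and C7-C2 drop to single bonds.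

B: What would one expect from the structures alone?

A: The forecaster reasoned that C10 lay near a node of the frontier orbital and that the group's direct influence should be small. It reasoned that the cyano group would strengthen the conjugation of the ring with C10-C1 in the flat reactant. The forecaster expected part of that conjugation to be lost in the twisted transition state. The forecaster thought ethyl would have no such conjugation to lose. The forecaster expected the ethyl member to have the lower barrier and guessed a figure for the gap.

Energies are given in electronic energy at ωB97M-V/def2-TZVP//B3LYP-D3(BJ)/def2-SVP in the gas phase, unless something else is named, and a barrier is counted from the reactant at its lowest located minimum. On the order of the two barriers, the blind forecast that the ethyl member would have the lower barrier does not hold: the barrier in electronic energy above the reactant at its lowest located minimum at ωB97M-V/def2-TZVP//B3LYP-D3(BJ)/def2-SVP in the gas phase for the ethyl member, 28.5 kcal/mol, is higher than that for the 4-cyanophenyl member, 27.3 kcal/mol. The blind forecast of 1.5 kcal/mol for the gap by which the ethyl member would lie below the other, both barriers taken in electronic energy above the reactant at its lowest located minimum at ωB97M-V/def2-TZVP//B3LYP-D3(BJ)/def2-SVP in the gas phase, came out 2.7 kcal/mol too large.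

B: And stated from one member to the other?

A: In the calculation, the barrier in electronic energy above the reactant at its lowest located minimum at ωB97M-V/def2-TZVP//B3LYP-D3(BJ)/def2-SVP in the gas phase of the 4-cyanophenyl member lies 1.2 kcal/mol below that of the ethyl member.

B: Now the two transition states. What do the bonds to H8 do in the ethyl member?

A: Bond orders are Wiberg bond orders in the IAO basis and charges are IAO charges, at B3LYP-D3(BJ)/def2-SVP. Here, at the transition state of the ethyl member, H8-C8 and H8-C2 are about equally far along.

B: And with the 4-cyanophenyl group on C10?

A: H8-C8 and H8-C2 are about equally far along at the transition state of the 4-cyanophenyl member.

B: Where does the transition state stand on the path?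

A: The transition state is central in both members.

B: What of the shares of bond change and the charges on H8, C8 and C2?

A: The two members are about the same in the share of its change in bond order that H8-C2 has made, the share of its change in bond order that H8-C8 has made, the charge on H8, the charge on C8 and the charge on C2, all at the transition state.

B: Where does the step end?

A: In each member the product as drawn is the reactant again, with H8 on the other end of the chain. For the energy of the step, the calculation finds that the reaction energy in electronic energy between the separate, relaxed molecules of the two sides at ωB97M-V/def2-TZVP//B3LYP-D3(BJ)/def2-SVP in the gas phase for the ethyl member, 0.0 kcal/mol, and that for the 4-cyanophenyl member, 0.0 kcal/mol, are about the same.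

B: Last, the same pair of barriers at the level of the geometries?

A: Computed that way, the barrier in electronic energy above the reactant at its lowest located minimum at B3LYP-D3(BJ)/def2-SVP in the gas phase for the ethyl member, 20.9 kcal/mol, and that for the 4-cyanophenyl member, 20.9 kcal/mol, are about the same.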